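Let us begin with what sits around the reacting atoms in `C(F)(c1c(cn(C)n1)-c1c(cc(CNC(N(C[CH:5]=[CH2:4])c2c(c(OCC)nc(Cl)[c:6]2)C)=O)nn1)C)(F)F>>[CH2:4]1[CH:5]CN(c2[c:6]1c(Cl)nc(c2C)OCC)C(NCc1nnc(c(C)c1)-c1c(nn(c1)C)C(F)(F)F)=O`. C6 is a ring carbon of the pyridine, drawn with an open valence. On one side it has the carbon bearing chlorine, and on the other the carbon bearing the urea nitrogen. Further round the ring stand a methyl group and an ethoxy group. That nitrogen also carries the allyl group, whose internal carbon is C5 and whose terminal methylene is C4. The C4-C6 bond forms, and C4-C5 becomes a single bond. In the product, C5 carries the open valence.

In kind, the step is a closure of a six-membered ring by an aryl radical at an allyl group.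

The forecaster reasoned that an aryl radical would be very reactive. It expected the loss of the alkene double bond to make the step strongly exothermic, with an early transition state. The forecaster judged that the short tether would make the approach to C4 awkward. It also thought that the twisted nitrogen and the folding allyl group would cost some energy. That cost should lift the barrier above that of an aryl radical addition free of such a tether. The forecaster expected the forming bond to remain long, and it reasoned that the tether would pull C4-C6 a little shorter than in an open addition.

Now we go to the transition state. The optimised structure shows C4-C6 at 2.37 Å at the transition state, beside C4-C5 measuring 1.34 Å at the saddle. For comparison we write up C4-C5 at 1.32 Å at the reactant end. The blind guess of 2.27 Å for C4-C6 at the saddle was 0.10 Å too short.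

How high is the climb? We need our conventions first: counting starts at the minimum on the reactant side, with gas-phase electronic energy. Both energies and geometries were computed with OrbMol v2, a neural network potential. The computation gives a barrier of 2.6 kcal/mol. The blind guess of 9.0 kcal/mol for the barrier lay 6.4 kcal/mol too high. For the step as a whole we find a reaction energy of -42.3 kcal/mol, between the minima at either end. One initial conformer lies behind the barrier. The potential imitates ωB97M-V with def2-TZVPD.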